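Start with the groups around the reacting atoms. In `FC(F)(F)[C:2]#[N+:8][O-:4]` the carbon C2 carries a trifluoromethyl group and is joined to N8, which bears a formal positive charge; N8 in turn is joined to O4, which bears a formal negative charge. In `O=C1CCC[CH:9]=[C:1]1F` the double bond C9-C1 lies inside a six-membered ring. C1 carries a fluorine atom and sits next to the carbonyl carbon, while C9 carries a hydrogen atom and sits next to a methylene group.

The product is `O=C1CCC[C@H:9]2[C:2](C(F)(F)F)=[N:8][O:4][C@@:1]12F`. Reading it against the two partners shows which bonds must change. C2-C9 forms and O4-C1 forms, so two new bonds tie the partners into a second ring fused onto the six-membered one. C2-N8 drops to a double bond. C9-C1 drops to a single bond. At the transition state the reacting atoms C2, N8, O4, C1 and C9 form a ring of five atoms.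

Three things are open. How high is the climb? Where on the path does the top lie? And do the two new bonds grow side by side, or does one of them run in front of the other?

Some conventions are needed to follow the path: unless something else is named, an energy here is an electronic energy at B3LYP-D3(BJ)/def2-SVP in the gas phase, and a barrier is counted from the complex of the two partners; bond orders are Wiberg bond orders in the IAO basis and charges are IAO charges.

Look at the two gaps that have to close, carbon to carbon and oxygen to carbon, near the start of the stretch. In the calculation, at 2% of the stretch of the path in which the bonds change the electronic energy at B3LYP-D3(BJ)/def2-SVP in the gas phase is 9.0 kcal/mol above the complex of the two partners, with C2-C9 at 2.45 Å (bond order 0.08), O4-C1 at 2.72 Å (0.04).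

How high does the energy go from the complex? The path's own top stands as a 13.5 kcal/mol barrier in electronic energy above the complex of the two partners at B3LYP-D3(BJ)/def2-SVP in the gas phase. On the same geometries the second level gives a 16.7 kcal/mol barrier in electronic energy above the complex of the two partners at ωB97M-V/def2-TZVP//B3LYP-D3(BJ)/def2-SVP in the gas phase.

Where does that top lie? By the computed path, the transition state comes at 24% of the stretch of the path in which the bonds change, and judged by how far the bond changes have come, the transition state is early.

The next thing to watch is the pair of gaps on the product side of the top, where the new ring is closing. There, at 76% of the stretch of the path in which the bonds change the electronic energy at B3LYP-D3(BJ)/def2-SVP in the gas phase is 15.8 kcal/mol below the complex of the two partners, with C2-C9 at 1.57 Å (bond order 0.93), O4-C1 at 1.93 Å (0.58).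

That leaves the question of sequence, and of whether anything interrupts the route between the partners and the product. The computed profile shows that the path runs in one stage. As for the two new bonds, along the path O4-C1 lags behind C2-C9.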